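What happens to the barrier of this cycloaddition when the methyl group on the alkene is swapped for a cyclopropyl group?

Let us start with the drawing and read it slowly: `C/[N:8]=[N+:6](\C)[N-:9]C(=O)C(F)(F)F.C[CH:5]=[CH2:2]>>C[N:8]1[N:6](C)[N:9](C(=O)C(F)(F)F)[C@@H:5](C)[CH2:2]1`. The chain of three nitrogen atoms carries a methyl group on N8, another methyl group on N6 and a trifluoroacetyl group on N9. The alkene `C[CH:5]=[CH2:2]` has a bare methylene end, C2, and a substituted end, C5, which bears the methyl group. In the other member the alkene is `C1CC1[CH:5]=[CH2:2]`, and C5 bears a cyclopropyl group. Two new bonds are drawn, N8-C2 and N9-C5. The group we changed sits directly on C5, an atom that gains a bond.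

What should such a swap do? The forecaster reasoned that the trifluoroacetyl group would pull density from the nitrogen end of the chain. It argued that the alkene's occupied pi orbital would donate into the empty orbital of the nitrogen chain. The forecaster reasoned that a cyclopropyl ring would conjugate with the alkene more effectively than a methyl group. The forecaster judged that this benefit would outweigh a slight stabilisation of the alkene itself. It expected the cyclopropyl member to have the lower barrier, and it guessed a figure for the gap.

Barriers are counted from the separated molecules; unless something else is named they are given in electronic energy, in the gas phase, at ωB97M-V/def2-TZVP//B3LYP-D3(BJ)/def2-SVP. The members are compared by their exo transition states, and the endo ones are left out. On the direction of the change, the blind forecast that the cyclopropyl member would have the lower barrier holds: the barrier in electronic energy above the separated molecules at ωB97M-V/def2-TZVP//B3LYP-D3(BJ)/def2-SVP in the gas phase for the cyclopropyl member, 11.3 kcal/mol, is lower than that for the methyl member, 12.6 kcal/mol. The blind forecast of 1.5 kcal/mol for the gap by which the cyclopropyl member would lie below the other, both barriers taken in electronic energy above the separated molecules at ωB97M-V/def2-TZVP//B3LYP-D3(BJ)/def2-SVP in the gas phase, came out 0.2 kcal/mol too large, which counts as a hit. Going from one member to the other, the barrier in electronic energy above the separated molecules at ωB97M-V/def2-TZVP//B3LYP-D3(BJ)/def2-SVP in the gas phase of the cyclopropyl member lies 1.3 kcal/mol below that of the methyl member.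

Now we can look inside the two transition states, one bond at a time. The bond orders are of Wiberg's kind, in the IAO basis and the charges are IAO charges, at B3LYP-D3(BJ)/def2-SVP. The changed group stands on C5. The bond to ask about next is N9-C5. N9-C5 at the transition state of the cyclopropyl member, 2.27 Å, is longer than that bond at the transition state of the methyl member, 2.22 Å. Then comes the other new bond, at the methylene end, along with the charges on the four atoms that take part. The two members are about the same in the N8-C2 distance, the charge on N8, the charge on N9, the charge on C2 and the charge on C5, all at the transition state. Within each member, the two distances can also be set side by side. N9-C5 at the transition state of the methyl member, 2.22 Å, is longer than N8-C2, 2.03 Å, and N8-C2 at the transition state of the cyclopropyl member, 2.00 Å, is shorter than N9-C5, 2.27 Å.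

How far along the path do these structures stand? The transition state is early in both members.

And where does the step end? Both reactions close a five-membered ring, drawn as `C[C@H]1CN(C)N(C)N1C(=O)C(F)(F)F` and `CN1C[C@H](C2CC2)N(C(=O)C(F)(F)F)N1C`. The reaction energy in electronic energy between the separate, relaxed molecules of the two sides at ωB97M-V/def2-TZVP//B3LYP-D3(BJ)/def2-SVP in the gas phase for the cyclopropyl member, -47.6 kcal/mol, is higher than that for the methyl member, -50.6 kcal/mol.

Last, a second pair of barriers for you to set beside the ones we began with: the barrier in electronic energy above the separated molecules at B3LYP-D3(BJ)/def2-SVP in the gas phase for the methyl member, 4.5 kcal/mol, is higher than that for the cyclopropyl member, 2.4 kcal/mol.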